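Two sets of frontier orbitals open this step, and partner A is `C[N:9]=[C:1]=Nc1ccc(C#N)cc1`, which bears C1 and N9, and partner B is `C[C:3](=[O:8])[OH:2]`, which bears O2, C3, H2 and O8. The setting, unless another is named: electronic energy, PBE0-D3(BJ)/def2-TZVP//B3LYP-D3(BJ)/def2-SVP, the gas phase, with a barrier measured from the complex of the two partners.

Where do the orbitals of each partner lie? The calculation places the HOMO of partner A at -6.5 eV at B3LYP-D3(BJ)/def2-SVP and the LUMO of partner A at -1.7 eV at B3LYP-D3(BJ)/def2-SVP. Partner B has the HOMO of partner B at -7.6 eV at B3LYP-D3(BJ)/def2-SVP and the LUMO of partner B at 0.2 eV at B3LYP-D3(BJ)/def2-SVP. Which pairing of a filled orbital with an empty one spans the narrower gap? Here the gap from the HOMO of partner B to the LUMO of partner A at B3LYP-D3(BJ)/def2-SVP, 5.9 eV, is smaller than the gap from the HOMO of partner A to the LUMO of partner B at B3LYP-D3(BJ)/def2-SVP, 6.7 eV.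

What do these two molecules have to do? The step as drawn is `C[N:9]=[C:1]=Nc1ccc(C#N)cc1.C[C:3](=[O:8])[OH:2]>>C[NH:9]/[C:1](=N/c1ccc(C#N)cc1)[O:8][C:3](C)=[O:2]`. The step drawn here, read from left to right, is an addition of a carboxylic acid to a carbodiimide over a ring of six, giving the O-acylisourea.

Which bonds are at stake? O2-H2 breaks, N9-H2 forms and C1-O8 forms. C1 stands between two nitrogens: N9 carries a methyl group, and the other nitrogen carries a benzene ring with a cyano group in the para position. C3 carries a methyl group and joins O2, the hydroxyl oxygen, to O8, the carbonyl oxygen.

How long are the three bonds at the saddle point? The optimised structure has N9-H2 at 1.26 Å and C1-O8 at 2.02 Å and O2-H2 at 1.22 Å at the transition state. The path starts with O2-H2 at 0.99 Å at the reactant end of the path and finishes with N9-H2 at 1.02 Å at the product end of the path and C1-O8 at 1.40 Å.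

How far has each bond come? By bond order is meant the Wiberg bond order in the IAO basis, at B3LYP-D3(BJ)/def2-SVP. N9-H2 has covered 48% of the way to its product bond order at the transition state, and O2-H2 has covered 48% of the way to its product bond order. For the carbon-oxygen bond, C1-O8 has covered 29% of the way to its product bond order.

Do the two bonds at H2 keep pace along the whole path? In the calculation, along the path N9-H2 and O2-H2 change together.

Where between the two ends does the saddle point lie? The three forming and breaking bonds have made 42% of their change in bond order on average at the transition state, and the transition state is central. Does any intermediate interrupt the path? Here the path runs in one stage.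

How high is the climb? The step has a barrier that comes to 15.7 kcal/mol in electronic energy above the complex of the two partners at PBE0-D3(BJ)/def2-TZVP//B3LYP-D3(BJ)/def2-SVP in the gas phase.

What does it cost to bend each partner into shape, and what do the bent partners pay back? Counted from the separated molecules, the 20.4 kcal/mol of electronic energy to distort partner A, the 25.4 kcal/mol of electronic energy to distort partner B and the electronic interaction energy of -43.7 kcal/mol between them add up to the barrier of 2.1 kcal/mol in electronic energy above the separated molecules at B3LYP-D3(BJ)/def2-SVP in the gas phase.

Where does the step end? Its two ends are separated by a reaction energy of -11.6 kcal/mol in electronic energy between the minima at the two ends of the path at PBE0-D3(BJ)/def2-TZVP//B3LYP-D3(BJ)/def2-SVP in the gas phase.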